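`F[C:8]F.COC(=O)O[CH:3]=[C:1](C)C`

Two new bonds have to be made, C8-C3 and C8-C1, and C3-C1 drops to a single bond, in the reaction `F[C:8]F.COC(=O)O[CH:3]=[C:1](C)C>>COC(=O)O[C@H:3]1[C:8](F)(F)[C:1]1(C)C`. As drawn, from left to right, this step is an addition of a singlet carbene to an alkene (cyclopropanation). The left-hand molecule is difluorocarbene, `F[C:8]F`, whose carbon C8 carries two fluorine atoms and has two bonds. The other molecule, `COC(=O)O[CH:3]=[C:1](C)C`, is a methyl carbonate whose single-bonded oxygen is attached to one end of an alkene. That alkene is C3-C1, with C3 bearing the oxygen and one hydrogen, and C1 bearing two methyl groups. The right-hand side holds one molecule, `COC(=O)O[C@@H:3]1[C:1](C)(C)[C:8]1(F)F`, a cyclopropane with every atom of both starting molecules in it. C8 takes on both new bonds and has four bonds in the product, two of them to fluorine. C1 is a quaternary carbon in the product, bonded to four carbons. C3 is a stereocentre in the product, and the drawing gives one mirror-image form of it. The alkene on the left has no stereocentre. Neither side carries a formal charge as drawn. The class is one in which two molecules become one; a reaction energy here is the product side's energy less the reactant side's, taken between the separate, relaxed molecules of the two sides; geometries, harmonic frequencies and energies are all computed at B3LYP-D3(BJ)/def2-SVP in the gas phase; each species counts as an ideal gas at 1 atm, 298.15 K. This step's reaction energy is -50.1 kcal/mol in electronic energy and -33.0 kcal/mol in free energy: a correction of +17.1 kcal/mol. By itself the entropy term is +14.1 kcal/mol: of two molecules' translation and rotation only one molecule's is left in the product; the rest of the correction, +3.0 kcal/mol, is zero-point energy and thermal enthalpy. Over 22,021 computed steps of every class in which two molecules become one (up to 28 non-hydrogen atoms), the corrections have their median at +18.1 kcal/mol; +16.1 kcal/mol to +19.7 kcal/mol holds four in five; without a class to go by, the estimate is the electronic reaction energy plus 18.1 kcal/mol, give or take 2.0 kcal/mol. The margin is too narrow for some kinds of joining, though, whose correction is only about 15 kcal/mol. Counting this class alone, 134 steps give a median correction of +16.7 kcal/mol, four in five between +16.1 kcal/mol and +17.2 kcal/mol; this step's own correction lies inside that range. The reaction energy in free energy of a further step of this class is estimated by its electronic reaction energy plus 16.7 kcal/mol, the margin being 0.6 kcal/mol (how far that range reaches from its median); what the margin covers is the correction's spread, not the error of a reaction energy. Worked on this step, the rule by the count of molecules gives -32.0 kcal/mol; computed: -33.0 kcal/mol; 1.0 kcal/mol apart, inside the count's margin of 2.0 kcal/mol. Worked with the class's median, -50.1 kcal/mol plus 16.7 kcal/mol comes to -33.4 kcal/mol, 0.4 kcal/mol from the computed -33.0 kcal/mol, inside the class's margin of 0.6 kcal/mol; here the class's rule comes nearer.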